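In `[H]/N=[C:7](/C)[O:2][CH2:5][C:3](=C)C>>[O:2]=[CH2:5].[H]/N=[C:7](\C)[C:3](=C)C`, which bonds have to be made and broken, and what correction does the barrier of a step like this one carry?

C7-C3 forms, C5-C3 and C7-O2 break, and C5-O2 rises to a double bond. A carbon-carbon bond forms, a carbon-carbon bond breaks, a carbon-oxygen bond breaks and a carbon-oxygen single bond becomes a double bond: this pattern the step shares with the other members of its class, steps that start from one molecule, all from two public data sets, all recomputed at one level. Membership goes by the changing bonds and by which of them share an atom, not by what else the molecule bears; the largest member has 10 non-hydrogen atoms.

Take the reactant from one end of the chain. C7 is the carbon of a carbon-nitrogen double bond, and the nitrogen carries one hydrogen. Beside that double bond, C7 bears a methyl group and the oxygen O2. O2 has a single bond to C7 and a single bond to C5, and it carries no hydrogen. C5 is a methylene carbon, joined to O2 on one side and to C3 on the other. C3 is an alkene carbon: it bears a methyl group and a double bond to a terminal methylene. At the saddle point C7, O2, C5 and C3 form a ring of four atoms. Two molecules come out of the one reactant. One is formaldehyde, made up of O2 and C5 with the two hydrogens of C5. The other is an imine in which C7 now bears C3, with the carbon-nitrogen double bond and the carbon-carbon double bond on neighbouring carbons.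

B3LYP-D3(BJ)/def2-SVP, gas phase, for energies, geometries and harmonic frequencies alike; in this class one molecule passes through the saddle point, and both barriers count from the minimum at the reactant end of the path. No vibration is ever at rest; what all of them keep at absolute zero is the zero-point energy, and its change enters the barrier. This step's barrier goes from 93.3 kcal/mol in electronic energy to 89.3 kcal/mol with zero-point energy: by -4.0 kcal/mol. 101 of this class's steps give a median correction of -3.2 kcal/mol; their middle four fifths span -4.4 kcal/mol to -2.2 kcal/mol; the step told here lies inside that range. A margin of 1.2 kcal/mol around the electronic barrier less 3.2 kcal/mol took in at least four in five of these steps: keep it for a further step. What the median correction gives here, 90.1 kcal/mol, misses the computed 89.3 kcal/mol by 0.8 kcal/mol: inside the margin.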